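`[CH:4]#[N+:1][NH-:6].C[N:8]=[CH2:7]`

The ring of atoms in which the bonds change has five members, C4, N1 and N6 from one molecule and N8 and C7 from the other: `[CH:4]#[N+:1][NH-:6].C[N:8]=[CH2:7]>>C[N:8]1[CH:4]=[N:1][NH:6][CH2:7]1`. As drawn, from left to right, this step is a 1,3-dipolar cycloaddition of a nitrile imine to an imine. The nitrile imine `[CH:4]#[N+:1][NH-:6]` is a chain of three heavy atoms, with a triple bond between C4 and N1, a formal positive charge on N1 and a formal negative charge on N6. C4 and N6 each bear one hydrogen. The imine `[CH2:7]=[N:8]C` has its double bond between N8 and C7; the methyl group stands on N8, and C7 is a methylene end. Two bonds form: C4-N8 ties the carbon end of the chain to the imine nitrogen, and N6-C7 ties the nitrogen end of the chain to the imine carbon. C4-N1, drawn triple on the left, is drawn double on the right, and N8-C7 drops to a single bond. The product `CN1C=NNC1` is one neutral molecule, a five-membered ring holding three nitrogens, and both formal charges are gone. Throughout this class two molecules become one; a single level serves throughout, B3LYP-D3(BJ)/def2-SVP in the gas phase, for geometries and harmonic frequencies too; both reaction energies are taken between the separate, relaxed molecules of the two sides, the reactant side's energy being taken off the product side's; 298.15 K, every species an ideal gas at 1 atm. For this step the calculation gives a reaction energy of -59.7 kcal/mol in electronic energy and of -41.2 kcal/mol in free energy: its correction is +18.5 kcal/mol. The entropy term alone comes to +13.7 kcal/mol: the product is one molecule where two moved and turned freely, and that motion is now vibration; the remaining +4.8 kcal/mol of the correction comes from zero-point energy and thermal enthalpy. Leaving the class aside and counting all 22,021 computed steps in which two molecules become one, none larger than 28 non-hydrogen atoms, the median correction is +18.1 kcal/mol, four in five from +16.1 kcal/mol to +19.7 kcal/mol; where no class is known, add 18.1 kcal/mol to the electronic reaction energy and keep a margin of 2.0 kcal/mol. The margin is too narrow for some kinds of joining, though, whose correction is only about 15 kcal/mol. Among 49 counted steps of this class the median correction is +19.2 kcal/mol; +18.1 kcal/mol to +20.5 kcal/mol holds four in five; this step's own correction lies inside that range. For a further step of the class: add 19.2 kcal/mol to its electronic reaction energy to obtain the one in free energy; margin 1.3 kcal/mol (how far that range reaches from its median); it is the correction's spread that the margin measures: how accurate the reaction energy is at this level is another matter. For this step the coarser estimate is -41.6 kcal/mol, the computed value -41.2 kcal/mol: 0.4 kcal/mol away, inside the coarser rule's margin of 2.0 kcal/mol. With the class's median instead, -59.7 kcal/mol plus 19.2 kcal/mol makes -40.5 kcal/mol, 0.7 kcal/mol away from the computed -41.2 kcal/mol, inside the class's margin of 1.3 kcal/mol; here the coarser rule comes nearer.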